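Here is what the forecaster saw: `C1CC1/[N:3]=[CH:5]/[CH:2]=[N+:6]=[N-:7]>>C1CC1[n:3]1[n:7][n:6][cH:2][cH:5]1`. The forecaster thought of a chain whose two nitrogen ends would have to meet. As drawn, from left to right, this step is a ring closure of an alpha-diazoimine to a 1,2,3-triazole.

What can be read off the drawing before anything is estimated? N7 is the terminal nitrogen of the diazo group. N3 is the imine nitrogen, and it carries the cyclopropyl group. C5 is bonded to N3 and to C2, and C2 is bonded to N6. The one bond drawn as new is N3-N7. The product is drawn with a five-membered ring.

What has to be known next? Two things: which end attacks which, and what the approach costs. The forecaster mistook N7 for the nucleophilic end and N3 for the electrophilic end, though in such a closure the imine nitrogen, with its lone pair, is the nucleophile and the terminal diazo nitrogen is the electrophile. It judged that the cyclopropyl group should not raise the cost much. The forecaster expected the main cost to be bringing the two nitrogen ends together, along with some lost pi bonding in the diazo and imine units. It reasoned that the gain from the new ring would arrive only after that loss. The forecaster inferred its figure for the barrier from these costs. And how close would the two ends be at the top? The forecaster pictured a distance short of the nonbonded contact in the reactant, yet longer than the final ring bond. It concluded that the transition state would be central.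

Each of these claims can now be tested, beginning with the simplest question: how many stages lie between the open chain and the ring? The path has a single stage. Is there a true saddle point on it? The optimised structure has a single imaginary frequency of 180i cm-1.

Any height depends on its terms, and these must be fixed: the level is ωB97M-V/def2-TZVP//B3LYP-D3(BJ)/def2-SVP in the gas phase and the energies are given in electronic energy, unless something else is named; a barrier is counted from the minimum at the reactant end of the path. How high is the climb, then? The calculation gives a barrier in electronic energy above the minimum at the reactant end of the path at ωB97M-V/def2-TZVP//B3LYP-D3(BJ)/def2-SVP in the gas phase that comes to 10.2 kcal/mol. The blind forecast of 14.0 kcal/mol for the barrier in electronic energy above the minimum at the reactant end of the path at ωB97M-V/def2-TZVP//B3LYP-D3(BJ)/def2-SVP in the gas phase lies 3.8 kcal/mol over the calculated value. And where does the path end? It closes with a -24.0 kcal/mol reaction energy in electronic energy between the minima at the two ends of the path at ωB97M-V/def2-TZVP//B3LYP-D3(BJ)/def2-SVP in the gas phase.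

The next unknown is how close the two nitrogen ends have come at the top of that climb. The computed geometry has N3-N7 at 2.23 Å at the transition state. On this distance, the forecast of 2.05 Å for N3-N7 is 0.18 Å shorter than the calculated value. The finished ring holds N3-N7 at 1.34 Å at the product end of the path.

A distance alone leaves open how much of the bonding has moved by then, and that needs its own measure. For this, by bond order is meant the Wiberg bond order in the IAO basis, by charge the IAO charge, at B3LYP-D3(BJ)/def2-SVP. The new link carries a bond order of 0.34 for N3-N7 at the transition state, and N3-N7 has made 23% of its change in bond order. What of the other bonds along the chain? Here stand a bond order of 1.20 for C5-C2, a bond order of 1.70 for N3-C5 and a bond order of 2.18 for N6-N7.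

One question remains, the position of the saddle point along the path: the blind forecast that the transition state would be central does not hold: the saddle point is early.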